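`[n:6]1c(cn2c(n[cH:8][c:3]([c:5]12)-[c:1]1[cH:4]ccn[c:2]1[CH3:7])NC[C@@H]1Oc2ccc(F)cc2C1)C#N`

We start with the rings on the board: a pyridine ring, joined by a single bond to a fused bicycle in which the ring holding C3, C5 and C8 shares an edge with a ring carrying a nitrile group. An amine on the ring holding C3, C5 and C8 leads through a methylene group to an oxygen-containing ring fused to a fluorinated benzene ring. Here is the whole molecule: `[n:6]1c(cn2c(n[cH:8][c:3]([c:5]12)-[c:1]1[cH:4]ccn[c:2]1[CH3:7])NC[C@@H]1Oc2ccc(F)cc2C1)C#N`. The single bond C1-C3 is our moving part, and the two ring systems turn about it. The motion is a biaryl-type turn through the plane. Of the four atoms beside the axis, C2 bears a methyl group, C4 bears a hydrogen, C5 belongs to a fused ring and C8 bears a hydrogen. Going through the plane brings C2 past C8 and C4 past C5. We also mark H7 in the methyl group and N6, the ring nitrogen bonded to C5. The neural network potential OrbMol v2 yielded both energies and geometries.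

The forecaster read the drawing and took the methyl group on C2 pressing against the hydrogen on C8 as the only serious clash in the flat form, much as in an ortho-methyl biaryl passing through the plane. The other side looked far kinder, with the hydrogen on C4 facing the fusion carbon C5 and the lone pair on N6, where it saw little repulsion and perhaps a weak attraction. It also counted on flattening to regain some conjugation between the electron-poor rings. It therefore judged the barrier lower than that of a biaryl with a hydrogen-hydrogen contact on the second side, and it let the methyl ease the strain by splaying outward and bending the inter-ring bond. For the start, it reasoned that the methyl forced a substantial twist while the open side near N6 let conjugation hold the rings short of perpendicular. It dismissed the side chain and the nitrile as too remote to matter.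

Now we open the calculation and walk along the path. At the outset the twist about C1-C3 is about 50°, at the top 0°, at the finish about 50°. For the twist at the start the guess, 50°, equals what was computed. The torsion angle C2-C1-C3-C5 measures 180° at the top. C1-C3 is 1.48 Å at the outset, 1.50 Å at the top and 1.48 Å at the finish. The angle C2-C1-C3 is 123° at the outset, 125° at the top and 123° at the finish. At the top, where C2 meets C8, H7···H8 is down to 1.95 Å. Where C4 passes C5, the nearest approach is H4···N6 at 2.05 Å. The potential mimics ωB97M-V/def2-TZVPD. We leave the geometry here and turn to the energies. Counting starts at the starting minimum, in gas-phase electronic energy. The calculation finds a 6.8 kcal/mol barrier. The path was traced from one initial conformer. On the barrier the forecaster said 5.0 kcal/mol, which is 1.8 kcal/mol too low. The end minus the start is 0.8 kcal/mol, too little to call one the lower. A second flat form, C2 beside C5, was left out.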